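`COC(=O)[C:6]1=[C:8](C2CC2)[N:3](C)[C:9](=[O:1])[C:2]1=[O:10]`

Which bonds change in this step, and how high is its barrier? A methyl ester group sits on C6, a cyclopropyl group on C8 and a methyl group on N3, while C9 carries O1 and C2 carries O10 as carbonyl oxygens. The reaction as drawn is `COC(=O)[C:6]1=[C:8](C2CC2)[N:3](C)[C:9](=[O:1])[C:2]1=[O:10]>>COC(=O)[C:6](/[C:8](C1CC1)=[N:3]/C)=[C:2]=[O:10].[C-:9]#[O+:1]`. As drawn, from left to right, this step is a loss of carbon monoxide from a pyrrole-2,3-dione to an imidoylketene.

The reactant is a five-membered ring of C6, C8, N3, C9 and C2, with a carbon-carbon double bond between C6 and C8. C9 is an amide carbonyl carbon, bonded to N3 on one side and to C2 on the other. C2 is a ketone carbonyl carbon, bonded to C9 and to C6. C6 stands in the ring between C2 and C8, and C8 is bonded to N3.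

Two ring bonds break, N3-C9 and C9-C2. Both belong to C9, and this carbon leaves the ring with O1 as the free molecule `[C-:9]#[O+:1]`. C9-O1 is drawn double in the reactant and triple in that molecule, which has a formal negative charge on C9 and a formal positive charge on O1. In the opened product `C/[N:3]=[C:8](/[C:6](=[C:2]=[O:10])C(=O)OC)C1CC1`, N3-C8 rises to a double bond, and N3 is an imine nitrogen bearing its methyl group. C6-C8 drops to a single bond. C2-C6 rises to a double bond. O10 is drawn doubly bonded to C2 on both sides of the arrow, and C2 is now the central carbon of the ketene, with double bonds to C6 and O10.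

Gas phase, electronic energies, barriers from the reactant at its lowest located minimum; the geometries come from B3LYP-D3(BJ)/def2-SVP. From B3LYP-D3(BJ)/def2-SVP to B3LYP-D3(BJ)/def2-TZVP this step's barrier goes from 46.7 kcal/mol to 41.7 kcal/mol: by -5.0 kcal/mol. That move has a median of -4.9 kcal/mol in its class (84 steps computed alike) and runs from -5.8 kcal/mol to -4.6 kcal/mol in eight of ten: this step lies inside that span. The barrier at B3LYP-D3(BJ)/def2-SVP with the class's median added came within 0.9 kcal/mol of the barrier at B3LYP-D3(BJ)/def2-TZVP in eight of ten or more of these steps: allow for as much on a next step of the class. Tried on this step: 41.8 kcal/mol expected, 41.7 kcal/mol found at B3LYP-D3(BJ)/def2-TZVP: off by 0.1 kcal/mol, inside the allowance.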